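`COC(=O)C[C:8]#[N+:7][S-:3].c1coc([CH:9]=[CH2:1])n1`

Both reactions start from the same molecule, `COC(=O)C[C:8]#[N+:7][S-:3]`: a methylene carbon carrying the ester group is bonded to C8, C8 is bonded to N7, and N7 to S3, with a formal plus charge on N7 and a formal minus charge on S3. Both partners also share one feature, a terminal methylene carbon, C1, doubly bonded to C9. In both reactions C8-C9 forms, S3-C1 forms, C8-N7 drops to a double bond, and C9-C1 drops to a single bond. Each product holds a new five-membered ring with one sulfur and one nitrogen in it.

One thing is changed: the group on C9, oxazol-2-yl in `[CH2:1]=[CH:9]c1ncco1` and methylthio in `[CH2:1]=[CH:9]SC`. C9 is itself a reacting atom. It gains a bond to C8, and it stands next to C1. What does this swap do to the barrier? Does it touch the bond at the substituted carbon, or does it reach across to the bond at the other end of the partner? What happens to the charges on the reacting atoms?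

For the energies, unless something else is named, an energy here is an electronic energy at ωB97M-V/def2-TZVP on geometries from B3LYP-D3(BJ)/def2-SVP in the gas phase, and a barrier is counted from the separated molecules. For this pair, going from the methylthio member to the oxazol-2-yl member lowers the barrier in electronic energy above the separated molecules at ωB97M-V/def2-TZVP//B3LYP-D3(BJ)/def2-SVP in the gas phase by 6.6 kcal/mol, from 9.2 kcal/mol to 2.6 kcal/mol. What of the barriers at the level used for the geometries? The barrier in electronic energy above the separated molecules at B3LYP-D3(BJ)/def2-SVP in the gas phase for the methylthio member, 3.4 kcal/mol, is higher than that for the oxazol-2-yl member, -2.0 kcal/mol.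

A barrier alone locates nothing, and each transition state has to be inspected. For the charges and for how far a bond has come, the bond orders are of Wiberg's kind, in the IAO basis and the charges are IAO charges, at B3LYP-D3(BJ)/def2-SVP. Where on the path do the two structures stand? The transition state is early in both members. Start at the substituted carbon: has the bond forming there moved? The two members are about the same in the C8-C9 distance, the charge on C8 and the charge on C1, all at the transition state. Next comes the bond at the other end of the partner. S3-C1 at the transition state of the oxazol-2-yl member, 2.57 Å, is shorter than that bond at the transition state of the methylthio member, 2.70 Å. In full, the two structures have lengths of 2.26 Å for C8-C9 and 2.70 Å for S3-C1 at the transition state of the methylthio member and lengths of 2.27 Å for C8-C9 and 2.57 Å for S3-C1 at the transition state of the oxazol-2-yl member. Does the methylthio member bring its two new bonds on evenly? At the transition state of the methylthio member, S3-C1 and C8-C9 are about equally far along.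

Where does each step end? The reaction energy in electronic energy between the separate, relaxed molecules of the two sides at ωB97M-V/def2-TZVP//B3LYP-D3(BJ)/def2-SVP in the gas phase for the oxazol-2-yl member, -53.1 kcal/mol, is higher than that for the methylthio member, -54.7 kcal/mol.

That leaves the charges at the two ends of the change. Take the carbon that carries the group. The charge on C9 at the transition state of the methylthio member, -0.28 e, is more negative than that at the transition state of the oxazol-2-yl member, -0.20 e. Now the sulfur, the atom that closes the ring. The charge on S3 at the transition state of the methylthio member, 0.02 e, is more negative than that at the transition state of the oxazol-2-yl member, 0.06 e. Does the charge on S3 go along with the barrier here?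

In this pair the lower barrier in electronic energy above the separated molecules at ωB97M-V/def2-TZVP//B3LYP-D3(BJ)/def2-SVP in the gas phase goes with the more positive charge on S3 at the transition state.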